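A: The forecaster saw the step as drawn, `c1cc([C@H:3]([CH3:7])[O:5][CH:2]=[O:4])co1>>c1cc([CH:3]=[CH2:7])co1.[O:5]=[CH:2][OH:4]`, along with the bonds that change, the level and the medium. No computed number reached it.

B: What does the drawing itself offer?

A: C3 carries the furan ring, the methyl carbon C7 and the ester oxygen O5. O5 is joined to C2, and C2 holds the carbonyl oxygen O4. H7-O4 forms, while H7-C7 and C3-O5 break. C7-C3 rises to a double bond, O5-C2 rises to a double bond and C2-O4 drops to a single bond. The reacting atoms form a ring of six atoms at the transition state.

A: The step drawn here, read from left to right, is an ester pyrolysis (syn elimination of an acid from a carboxylic or carbonic ester).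

B: And what did the forecaster make of those structures?

A: The forecaster reasoned that the furan ring should stabilize positive charge developing on C3 as C3-O5 stretches. It thought the small hydrogen on C2 should make a formate an easy ester to eliminate. The forecaster expected both features to ease the barrier and guessed a figure for it.

B: What shape of saddle point did that lead to?

A: It expected H7-C7 and C3-O5 to be stretched at the transition state and guessed a length for each. The forecaster judged the cleavage of C3-O5 and the transfer of H7 to be about equally far along. It reasoned that the furan should support the partly cationic C3 there. The forecaster concluded that the transition state should be central, neither reactant-like nor product-like.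

B: Then the calculation. Take the carbon-hydrogen bond that breaks.

A: The optimised path runs from H7-C7 measuring 1.10 Å at the reactant end of the path to H7-C7 measuring 1.25 Å at the transition state. The forecast of 1.35 Å for H7-C7 is 0.10 Å longer than the calculated value and counts as a hit.

B: And the carbon-oxygen bond that breaks?

A: The computed structures go from C3-O5 measuring 1.46 Å at the reactant end of the path to C3-O5 measuring 2.22 Å at the transition state. The forecast of 2.00 Å for C3-O5 is 0.22 Å shorter than the calculated value.

B: Where does the bond that forms stand?

A: The saddle point has H7-O4 measuring 1.43 Å, with H7-O4 measuring 0.98 Å at the product end of the path.

B: What can be read beyond the lengths?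

A: By bond order is meant the Wiberg bond order in the IAO basis, by charge the IAO charge, at B3LYP-D3(BJ)/def2-SVP. The bond order of C3-O5 at the transition state, 0.23, is smaller than that of H7-C7, 0.56. The bond in the making shows a bond order of 0.28 for H7-O4 at the transition state.

B: And C7-C3, O5-C2 and C2-O4?

A: The saddle point carries a bond order of 1.29 for C7-C3, a bond order of 1.50 for O5-C2 and a bond order of 1.46 for C2-O4.

B: How far has each bond gone, then?

A: H7-O4 has covered 35% of the way to its product bond order; H7-C7 has covered 42% of the way to its product bond order; C3-O5 has covered 73% of the way to its product bond order. The cleavage of C3-O5 thus runs ahead of the transfer of H7, against the forecast that the two would be about equally far along. On average the three forming and breaking bonds stand at 50% of their change in bond order, with a synchronicity of 0.77 at the transition state. The blind forecast that the transition state would be central holds: the transition state is central. The path has a single stage.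

B: What do the charges on the oxygen and the hydrogen do?

A: O5 goes from -0.34 e on O5 at the reactant end of the path to -0.52 e on O5 at the transition state. H7 goes from 0.15 e on H7 at the reactant end of the path to 0.26 e on H7 at the transition state.

B: That leaves the energy. How high is the climb?

A: Unless something else is named, an energy here is a free energy (low modes after Grimme, 1 atm) at M06-2X/def2-TZVP on geometries from B3LYP-D3(BJ)/def2-SVP in the gas phase, and a barrier is counted from the reactant at its lowest located minimum. Between the two sides of the step stands a 2.4 kcal/mol reaction energy in free energy (low modes after Grimme, 1 atm) between the separate, relaxed molecules of the two sides at M06-2X/def2-TZVP//B3LYP-D3(BJ)/def2-SVP in the gas phase. The climb comes out as a barrier in free energy (low modes after Grimme, 1 atm) above the reactant at its lowest located minimum at M06-2X/def2-TZVP//B3LYP-D3(BJ)/def2-SVP in the gas phase that comes to 45.8 kcal/mol. The blind forecast of 40.0 kcal/mol for the barrier in free energy (low modes after Grimme, 1 atm) above the reactant at its lowest located minimum at M06-2X/def2-TZVP//B3LYP-D3(BJ)/def2-SVP in the gas phase lies 5.8 kcal/mol under the calculated value.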